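Note to self: read the drawing before touching any energy. The reactant `C[C:8]1=[C:6](Cl)[CH2:1][O:3][C:4](=O)[CH2:7]1` is a ring of six atoms, a cyclic ester. C8 carries the methyl group and C6 carries the chlorine, and these two atoms share the ring's one carbon-carbon double bond. C1 is a methylene next to the chlorine-bearing C6, and it links C6 to the ring oxygen O3. C4 is the carbonyl carbon: it holds O3, its own doubly bonded oxygen, and C7. C7 is the other methylene, sitting between C4 and the methyl-bearing C8. Going round the ring, then: the two alkene carbons on one side, the ester group on the other, and a methylene on each link between them.

The whole reaction as drawn: `C[C:8]1=[C:6](Cl)[CH2:1][O:3][C:4](=O)[CH2:7]1>>C[C:8]([C:6](Cl)=[CH2:1])=[CH2:7].O=[C:4]=[O:3]`. Now count what has to happen. C7-C4 breaks. C1-O3 breaks. Those two cuts take C4 out of the ring with both its oxygens, and that fragment is `O=[C:4]=[O:3]`. The four carbons that remain are C1, C6, C8 and C7, a chain that is the diene `[CH2:7]=[C:8](C)[C:6](=[CH2:1])Cl`. The methyl group stays on C8 and the chlorine stays on C6. Each methylene ends up as a terminal alkene carbon, C1 at the chlorine end of the chain and C7 at the methyl end. C7-C8 rises to a double bond. C6-C1 rises to a double bond. C8-C6 drops to a single bond. O3-C4 rises to a double bond, and the carbonyl oxygen on C4 becomes the other oxygen of the fragment. Go round the drawn ring and every one of its six bonds changes, while the bonds to the methyl group, the chlorine and the carbonyl oxygen are only carried along.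

Energies are electronic, at B3LYP-D3(BJ)/def2-SVP; the barrier is counted from the minimum at the reactant end of the path; each number in a solvent rests on single points at the gas-phase geometries and is set against the gas phase; 0.5 kcal/mol or less counts as about the same. The calculation gives a barrier of 41.3 kcal/mol in the gas phase for this loss of `O=[C:4]=[O:3]` from the ring. For acetonitrile, the conductor-like model lowers the barrier by 2.9 kcal/mol; SMD lowers it by 2.3 kcal/mol. For toluene, the conductor-like model lowers the barrier by 1.5 kcal/mol; SMD lowers it by 0.9 kcal/mol. In the conductor-like model the barrier comes out 1.4 kcal/mol lower in acetonitrile than in toluene. By charge is meant the IAO charge. The labelled atoms are the ring atoms as drawn, C1, O3, C4, C7, C8 and C6, and at them C7-C4 breaks, C1-O3 breaks, C7-C8 rises to a double bond, C6-C1 rises to a double bond, O3-C4 rises to a double bond, and C8-C6 drops to a single bond. The labelled atoms bear 0.28 e more charge, whatever its sign, at the transition state than at the reactant end of the path. Of every 100 steps computed alike whose labelled atoms bear over 0.10 e more charge, signs aside, at the transition state, acetonitrile in the conductor-like model lowers the barrier in 64, leaves it about the same in 20 and raises it in 16: this step is one of the 64 with the lower barrier; in SMD acetonitrile lowers this step's barrier.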